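Two bonds have to be made in `C[c:1]1[n:7][cH:6][cH:3][n:4][n:11]1.O=[N+]([O-])/[CH:10]=[CH:2]/C(F)(F)F>>C[C@:1]12[N:7]=[CH:6][C@H:3]([N:4]=[N:11]1)[C@@H:10]([N+](=O)[O-])[C@@H:2]2C(F)(F)F`: C1-C2 and C3-C10, and no bond has to be broken outright. Take the partners one at a time. `C[c:1]1[n:7][cH:6][cH:3][n:4][n:11]1` is a six-membered ring with three nitrogens and three carbons, and a methyl group on one of the carbons. That methyl carbon is C1, and it sits between N7 and N11 in the ring. Across the ring from it is C3, which carries one hydrogen and sits between C6 and N4. `O=[N+]([O-])/[CH:10]=[CH:2]/C(F)(F)F` is an alkene with a nitro group on C10 and a trifluoromethyl group on C2.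

Now pair them up as drawn. The methyl carbon C1 takes the carbon with the trifluoromethyl group, C2, and C3 takes the carbon with the nitro group, C10. The alkene therefore adds across the ring, from one ring carbon to the one opposite. On the alkene side the bookkeeping is simple: C2-C10 drops to a single bond, and each group stays on its own carbon. On the ring side every bond gets rewritten. In the product, C1-N7, C1-N11, N4-C3 and C6-C3 are single bonds, while N7-C6 and N11-N4 are double bonds.

The result is `C[C@:1]12[N:7]=[CH:6][C@H:3]([N:4]=[N:11]1)[C@@H:10]([N+](=O)[O-])[C@@H:2]2C(F)(F)F`, a bridged bicycle. C1 and C3 are the bridgeheads, each with four single bonds, and C1 keeps its methyl group while C3 keeps its hydrogen. Three bridges of two atoms link them: N7-C6, N11-N4 and C2-C10. Nothing leaves the molecule in this step, and every atom of both partners is still there in the product, N4 and N11 included. What I want to know at this point is how high the saddle point between these structures stands.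

Each number in a solvent rests on single points at the gas-phase geometries, in electronic energy at B3LYP-D3(BJ)/def2-SVP, and is set against the gas phase; the barrier is counted from the complex of the two partners; up to 0.5 kcal/mol counts as about the same. The calculation finds a barrier of 25.1 kcal/mol in the gas phase. For acetonitrile, the conductor-like model lowers the barrier by 0.3 kcal/mol; SMD raises it by 0.7 kcal/mol: the first counts as about the same as in the gas phase. For toluene, the conductor-like model lowers the barrier by 0.1 kcal/mol; SMD raises it by 1.1 kcal/mol: the first counts as about the same as in the gas phase. Between the two solvents in the conductor-like model the barrier differs by 0.2 kcal/mol, which counts as about the same. Charges are IAO charges. The labelled atoms are C1, N7, C6, C3, N4 and N11 of the ring and C2 and C10 of the alkene; at them C1-C2 and C3-C10 form, C2-C10, C1-N11, C1-N7, N4-C3 and C6-C3 drop to single bonds, and N11-N4 and N7-C6 rise to double bonds. Signs aside, the labelled atoms bear about as much charge at the transition state as at the reactant end of the path. Take 100 steps computed alike whose labelled atoms bear about as much charge, signs aside, at the transition state: acetonitrile in the conductor-like model lowers the barrier in 55 of them, leaves it about the same in 33 and raises it in 12; this step is among the 33 with about the same barrier; in SMD acetonitrile raises this step's barrier.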